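In `C[C:5]#[C:2][CH2:7][O:6][S@@:8](=O)c1ccccc1Cl>>C[C:5](=[C:2]=[CH2:7])[S:8](=O)(c1ccccc1Cl)=[O:6]`, the new bond C5-S8 forms and C7-O6 breaks. The step drawn here, read from left to right, is a [2,3] rearrangement of a propargyl sulfinate to an allenyl sulfone. On the left, C5 and C2 share a triple bond, C7 is a methylene carbon between C2 and O6, and S8 carries O6, a second oxygen and a chlorinated benzene ring. On the right, C5 bears S8, a methyl group and C2, and the three carbons C5, C2 and C7 form a run of two double bonds. C2-C7 rises to a double bond, O6-S8 rises to a double bond, and the triple bond C5-C2 becomes a double bond. The saddle point between these structures was optimised at B3LYP-D3(BJ)/def2-SVP, and there the reacting atoms C5, C2, C7, O6 and S8 form a ring of five atoms. The minima on both sides come from that level too, and each further level is a single point on these geometries. How high does the saddle point stand over the sulfinate? Where does the sulfone lie in energy? How far do these two numbers differ from level to level?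

The level is B3LYP-D3(BJ)/def2-SVP in the gas phase, the energies are given in electronic energy and a barrier is counted from the reactant at its lowest located minimum, unless something else is named. The optimised structures give a barrier of 33.8 kcal/mol above the reactant at its lowest located minimum, in electronic energy at B3LYP-D3(BJ)/def2-SVP in the gas phase. The end points of the step are separated by a reaction energy that comes to 1.4 kcal/mol between the reactant and the product, each at its lowest located minimum, in electronic energy at B3LYP-D3(BJ)/def2-SVP in the gas phase.

The series of single points opens with B3LYP/6-31G(d). For the saddle point, the calculation finds a barrier of 34.7 kcal/mol above the reactant at its lowest located minimum, in electronic energy at B3LYP/6-31G(d)//B3LYP-D3(BJ)/def2-SVP in the gas phase. The end points now stand at a reaction energy that comes to 1.6 kcal/mol between the reactant and the product, each at its lowest located minimum, in electronic energy at B3LYP/6-31G(d)//B3LYP-D3(BJ)/def2-SVP in the gas phase. Going from B3LYP-D3(BJ)/def2-SVP to B3LYP/6-31G(d)//B3LYP-D3(BJ)/def2-SVP, in electronic energy in the gas phase, moves the barrier, counted from the reactant at its lowest located minimum, by 0.9 kcal/mol: the two values count as about the same.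

What happens on a change of basis set alone? The next single point uses B3LYP-D3(BJ)/def2-TZVP, and the saddle point comes out with a barrier of 27.4 kcal/mol above the reactant at its lowest located minimum, in electronic energy at B3LYP-D3(BJ)/def2-TZVP//B3LYP-D3(BJ)/def2-SVP in the gas phase. The end points of the step are linked by a reaction energy that comes to -11.8 kcal/mol between the reactant and the product, each at its lowest located minimum, in electronic energy at B3LYP-D3(BJ)/def2-TZVP//B3LYP-D3(BJ)/def2-SVP in the gas phase. Going from B3LYP-D3(BJ)/def2-SVP to B3LYP-D3(BJ)/def2-TZVP//B3LYP-D3(BJ)/def2-SVP, in electronic energy in the gas phase, lowers the barrier, counted from the reactant at its lowest located minimum, by 6.4 kcal/mol.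

In the last single point, on the same geometries, the saddle point carries a barrier of 33.1 kcal/mol above the reactant at its lowest located minimum, in electronic energy at ωB97X-D/def2-TZVP//B3LYP-D3(BJ)/def2-SVP in the gas phase. For the sulfinate and the sulfone, the computed value is a reaction energy that comes to -11.8 kcal/mol between the reactant and the product, each at its lowest located minimum, in electronic energy at ωB97X-D/def2-TZVP//B3LYP-D3(BJ)/def2-SVP in the gas phase. Going from B3LYP-D3(BJ)/def2-SVP to ωB97X-D/def2-TZVP//B3LYP-D3(BJ)/def2-SVP, in electronic energy in the gas phase, moves the barrier, counted from the reactant at its lowest located minimum, by 0.7 kcal/mol: the two values count as about the same.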